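Groups first, read straight off the drawing: `C[BH-:8](C)[O+:5]=[C:9](C)CC1OCCO1>>C[B:8](C)[O:5][C@H:9](C)CC1OCCO1`. B8 carries two methyl groups and H8, and it is also bonded to O5. That gives B8 four neighbours and a formal minus charge. O5 sits between B8 and C9, with a formal plus charge and a double bond to C9. C9 carries a methyl group and a methylene group, and it has no hydrogen on the reactant side. The methylene group leads on to a ring carbon. That ring has five atoms, three carbons and two oxygens, and both oxygens are bonded to the same carbon, so it is a cyclic acetal. None of its atoms has a label, and it is drawn the same on both sides of the arrow. The two formal charges in the reactant cancel, so the molecule is neutral overall.

As drawn, from left to right, this step is a hydride shift from boron to carbon in the Lewis adduct of a borane and a carbonyl compound.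

Now the account of the step, bond by bond. One molecule goes in and one comes out: nothing leaves, nothing joins. H8 moves from B8 to C9, and these two atoms are both bonded to O5 on each side of the arrow. H8-C9 forms. B8-H8 breaks. That makes one bond formed and one broken, the two ends of the same hydrogen's move. C9-O5 drops to a single bond. B8-O5 is a single line on both sides, so the drawing alone gives it no change.

Then the product, atom by atom. B8 has three neighbours: its two methyl groups and O5. It has no formal charge now, and neither does O5. C9 has four different neighbours: the former H8, O5, the methyl group and the methylene group. The product is drawn with a defined configuration at C9. The methyl groups on B8, the methyl group on C9, the methylene group and the acetal ring all come through as they were drawn.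

What I want to keep from this step is where its saddle point lies on the path traced down to both ends, and where that stands among steps of its class.

How far a bond has come means the share that it has made of its change in Wiberg bond order between the path's two ends; energies are electronic, at B3LYP-D3(BJ)/def2-SVP, in the gas phase, counted from the minimum at the reactant end of the path. This step's barrier is 13.3 kcal/mol and its reaction energy -39.1 kcal/mol. The saddle point has H8-C9 at 1.96 Å (bond order 0.09) and B8-H8 at 1.26 Å (bond order 0.80). On the mean the two forming and breaking bonds have come 12% of their way at the saddle point; the 85 steps of its class computed alike show a median of 10%, eight of ten between 4% and 14%: this step lies inside that span. Cut in two at their median reaction energy, -37.5 kcal/mol, these steps part so: the more downhill half has its saddle points at a median of 12%, the other half at 10%: 2 points apart, the more downhill half the further along, but step by step the tie is weak (a correlation of -0.16 between reaction energy and progress; short of -0.50): in this class the two halves do not part clearly; this step is of the more downhill half. Beside two other classes computed alike, from the most downhill on, each with its median reaction energy and the median of how far the bonds have come at its saddle points: this step's own class, 85 steps: -37.5 kcal/mol, 10%; 674 steps of the kind a 1,3-dipolar cycloaddition of a diazo compound to an alkene: -23.3 kcal/mol, 34%; 215 steps of the kind a loss of dinitrogen from a 2,5-disubstituted tetrazole to a nitrile imine: +18.9 kcal/mol, 68%. On a next step of this step's class allow for 6 points to either side of the class's median: eight of ten or more of its steps lie within that. At the more reliable ωB97M-V/def2-TZVP the median reaction energy for the 1,3-dipolar cycloaddition of a diazo compound to an alkene would be about -31 kcal/mol in place of -23.3 kcal/mol.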